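A hydrogen and a methylene end sit on the ylide's reacting carbons, a methyl group and a chlorophenyl ring on the alkyne's: `[CH:7]#[N+:4][CH2-:3].C[C:1]#[C:8]c1cccc(Cl)c1>>C[C:1]1=[C:8](c2cccc(Cl)c2)[CH:7]=[N:4][CH2:3]1`. As drawn, from left to right, this step is a 1,3-dipolar cycloaddition of a nitrile ylide to an alkyne. In the ylide, C7 carries the one hydrogen and a triple bond to N4, and N4 has a single bond to C3, whose two hydrogens make up the methylene end. N4 bears the formal positive charge, C3 the formal negative charge. In the alkyne, the methyl group stands on C1 and the aryl ring on C8, with the chlorine meta to the ring carbon attached to C8. Neither alkyne carbon bears a hydrogen. Two bonds form, each joining one end of the ylide to one end of the alkyne: C7-C8 links the hydrogen-bearing carbon of the ylide to the aryl-bearing alkyne carbon, and C3-C1 links the methylene end to the methyl-bearing alkyne carbon. The product is a five-membered ring of C1, C8, C7, N4 and C3 that carries no formal charge. C8-C1, a triple bond in the alkyne, is a double bond in this ring, and the carbon-nitrogen triple bond at C7 is a double bond there too.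

B3LYP-D3(BJ)/def2-SVP for energies, geometries and harmonic frequencies alike, ideal gases at 298.15 K and 1 atm each; in this class two molecules meet at the saddle point, and barriers count from the separated molecules. Three terms lead from the electronic barrier to the free energy of activation: zero-point energy, thermal enthalpy, and minus the temperature times the entropy, each as a change. This step's barrier: 9.3 kcal/mol in electronic energy, 22.0 kcal/mol in free energy; the correction is +12.7 kcal/mol. Taken alone the entropy term amounts to +12.2 kcal/mol; joining two freely moving molecules into one unit at the saddle point trades translation and rotation for vibration. 167 steps of the class are counted: their median correction is +12.6 kcal/mol, and four of five run from +11.6 kcal/mol to +13.7 kcal/mol; this step's correction lies inside that range. To estimate a further step of this class, add 12.6 kcal/mol to its electronic barrier and expect to be within 1.1 kcal/mol, as for at least four in five counted steps. Here: 9.3 kcal/mol plus 12.6 kcal/mol makes 21.9 kcal/mol, against 22.0 kcal/mol computed: 0.1 kcal/mol apart, inside the margin.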